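As drawn in `CC(=O)[C@H]1[C@H](N(C)C)[C@@H:1]2[C:2](=O)[O:7][C@H:6]1[CH:5]=[CH:3]2>>O=[C:2]=[O:7].CC(=O)[C@H]1[C@H](N(C)C)[CH:1]=[CH:3][CH:5]=[CH:6]1`, the reacting carbons C1 and C6 are the two bridgeheads of the reactant, each bearing one hydrogen: next to C1 stands a ring carbon that carries a dimethylamino group, and next to C6 a ring carbon that carries an acetyl group. These two substituted carbons are bonded to each other.

As drawn, from left to right, this step is a retro-Diels-Alder loss of carbon dioxide from the bicyclic adduct of a 2-pyrone and an alkene.

Three bridges of two atoms each join C1 and C6 in `CC(=O)[C@H]1[C@H](N(C)C)[C@H:1]2[CH:3]=[CH:5][C@@H:6]1[O:7][C:2]2=O`, and each pair of bridges closes a six-membered ring. One bridge is the pair of substituted carbons. The second is the alkene unit, with C3 bonded to C1, C5 bonded to C6, and a double bond between C3 and C5. The third is the cyclic ester: C2, which carries the carbonyl oxygen, is bonded to C1, and O7 links C2 to C6.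

Two bonds break, C1-C2 and C6-O7, and the ester bridge leaves as carbon dioxide, `O=[C:2]=[O:7]`, in which O7-C2 rises to a double bond. The ring that remains is `CC(=O)[C@@H]1[CH:6]=[CH:5][CH:3]=[CH:1][C@H]1N(C)C`, a six-membered carbon ring in which C1-C3 and C5-C6 each rise to a double bond and C3-C5 drops to a single bond. C1 and C6, stereocentres in the reactant, are alkene carbons in this product, each still bearing one hydrogen.

Both barriers are electronic energies in the gas phase, counted from the reactant at its lowest located minimum, on geometries from B3LYP-D3(BJ)/def2-SVP. This step's barrier is 34.7 kcal/mol at B3LYP/def2-SVP and 34.3 kcal/mol at B3LYP-D3(BJ)/def2-SVP: it moves by -0.4 kcal/mol. Over 244 steps of the class, computed alike, that change has a median of -0.3 kcal/mol; its middle eight tenths run from -0.7 kcal/mol to +0.2 kcal/mol: this step lies inside that span. The class's median move is small, -0.3 kcal/mol, so it is the allowance that counts; the barrier at B3LYP-D3(BJ)/def2-SVP of a next step computed alike is estimated by its barrier at B3LYP/def2-SVP with the class's median added, give or take 0.5 kcal/mol: of the steps counted, eight of ten or more bear that out. This step's own two misses: 0.4 kcal/mol with nothing added, 0.1 kcal/mol with the median added (34.4 kcal/mol against 34.3 kcal/mol); the second is within the allowance. This step belongs to the 244 steps counted.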